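Notes on this step. Bonds to make in `C/[N+:4]([CH2-:7])=[CH:9]\[C:6](C)=O.c1coc(C[C:5]#[CH:1])n1>>C[N:4]1[CH2:7][C:5](Cc2ncco2)=[CH:1][C@H:9]1[C:6](C)=O`: C9-C1 and C7-C5. No bond breaks outright. C1-C5, the triple bond of the alkyne, ends up as a double bond in the product, the N4-C9 double bond drops to a single bond, and C1 keeps its hydrogen.

Reading the left side: N4 carries the formal positive charge and a methyl group, C7 is the methylene end with the formal negative charge, and C9 is the other carbon on nitrogen, bearing the acetyl group through C6. In the alkyne, C1 is the terminal carbon and C5 carries the methylene link to the five-membered ring holding oxygen and nitrogen. C9 is joined to C1 and C7 to C5, so a new five-membered ring closes, and N4 is part of it. C9 is a stereocentre in the product as drawn.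

As drawn, from left to right, this step is a 1,3-dipolar cycloaddition of an azomethine ylide to an alkyne.

The saddle point and the minima on both sides were optimised at B3LYP-D3(BJ)/def2-SVP; the two other levels here are single points on those structures. The optimised saddle point has the carbonyl group at C6 s-cis to the reacting N4-C9 double bond. Open questions: what does each single-point level do to the barrier, how high is the barrier at each level, and how much does the starting point count, separated molecules or complex of the two partners? And what is the reaction energy at each level?

The level is B3LYP-D3(BJ)/def2-SVP in the gas phase, the energies are given in electronic energy and a barrier is counted from the separated molecules, unless something else is named.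

Shifts come ahead of barriers, one level at a time. In electronic energy in the gas phase, the change from B3LYP-D3(BJ)/def2-SVP to B3LYP/6-31G(d)//B3LYP-D3(BJ)/def2-SVP raises the barrier, counted from the separated molecules, by 8.0 kcal/mol. Now the second single-point level: in electronic energy in the gas phase, the change from B3LYP-D3(BJ)/def2-SVP to M06-2X/6-31G(d)//B3LYP-D3(BJ)/def2-SVP moves the barrier, counted from the separated molecules, by 0.9 kcal/mol: the two values count as about the same.

The barriers now, in the same order of levels. The calculation puts the first single-point level at a barrier of 8.3 kcal/mol above the separated molecules, in electronic energy at B3LYP/6-31G(d)//B3LYP-D3(BJ)/def2-SVP in the gas phase. The second single-point level comes out with a barrier of 1.2 kcal/mol above the separated molecules, in electronic energy at M06-2X/6-31G(d)//B3LYP-D3(BJ)/def2-SVP in the gas phase. The other starting point brings a barrier of 9.9 kcal/mol above the complex of the two partners, in electronic energy at M06-2X/6-31G(d)//B3LYP-D3(BJ)/def2-SVP in the gas phase. The geometry's own level has a barrier of 0.3 kcal/mol above the separated molecules, in electronic energy at B3LYP-D3(BJ)/def2-SVP in the gas phase. Its other starting point brings a barrier of 9.0 kcal/mol above the complex of the two partners, in electronic energy at B3LYP-D3(BJ)/def2-SVP in the gas phase. Counted from the complex of the two partners the barrier in electronic energy at B3LYP-D3(BJ)/def2-SVP in the gas phase is 8.7 kcal/mol higher than counted from the separated molecules. Keep basis-set superposition in mind: with a double-zeta basis, partners that sit close use each other's basis functions, so the complex and the saddle point both come out a few kcal/mol too low relative to the separated molecules.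

Now the two ends of the path. The first single-point level has a reaction energy that comes to -67.2 kcal/mol between the separate, relaxed molecules of the two sides, in electronic energy at B3LYP/6-31G(d)//B3LYP-D3(BJ)/def2-SVP in the gas phase. Next comes a reaction energy that comes to -78.8 kcal/mol between the separate, relaxed molecules of the two sides, in electronic energy at M06-2X/6-31G(d)//B3LYP-D3(BJ)/def2-SVP in the gas phase. The geometry's own level has a reaction energy that comes to -73.3 kcal/mol between the separate, relaxed molecules of the two sides, in electronic energy at B3LYP-D3(BJ)/def2-SVP in the gas phase.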